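The bonds to be made and broken are read from the labelled atoms of `CCC[n:3]1[n:9][n:2][c:7](C(F)(F)F)[n:4]1>>CCC[N-:3][N+:4]#[C:7]C(F)(F)F.[N:9]#[N:2]`. As drawn, from left to right, this step is a loss of dinitrogen from a 2-substituted tetrazole to a nitrile imine. The reactant is a five-membered ring of four nitrogen atoms and one carbon atom, running N3, N9, N2, C7, N4 and closing back on N3. N3 carries an unbranched propyl group through its methylene end, and C7 carries a trifluoromethyl group; N9, N2 and N4 carry no substituent. The drawing marks two ring bonds that break, C7-N2 and N3-N9, and it marks none that forms. The pair N9 and N2, joined to each other in the ring, ends as a separate neutral molecule with a triple bond between the two atoms. The other product is an open chain: the propyl group on N3, then N4, then C7 with its trifluoromethyl group. C7-N4 is drawn as a triple bond in that chain. N4 bears a formal positive charge and N3 a formal negative charge, and the chain as a whole is neutral. No structure was relaxed in a solvent model: each such model acts on the gas-phase geometries as they are; the level is B3LYP-D3(BJ)/def2-SVP throughout, and the kind of energy is electronic; the zero of every barrier is the reactant at its lowest located minimum. This step's barrier stands at 45.5 kcal/mol in the gas phase and at 49.2 kcal/mol in a conductor-like polarizable continuum model of acetonitrile; that makes a shift of +3.7 kcal/mol. With 274 steps of this class counted, a median shift of +3.0 kcal/mol is found, and a span of +1.0 kcal/mol to +3.6 kcal/mol for eight of ten; this step, itself counted, lies above that span. Where a further step of this class comes in, to get the barrier in the conductor-like model of acetonitrile, add 3.0 kcal/mol to the one in the gas phase, plus or minus 2.0 kcal/mol, the span's greatest distance from the median; the margin is as wide as the shift scatters in the class and says nothing of a model's accuracy; with 2.0 kcal/mol of margin on 3.0 kcal/mol, eight cases of ten share the sign of the shift, while its size runs from +1.0 kcal/mol to +3.6 kcal/mol. Carried out on this step, the rule gives 45.5 kcal/mol plus 3.0 kcal/mol, that is 48.5 kcal/mol; the barrier computed in the conductor-like model of acetonitrile is 49.2 kcal/mol; the two lie 0.7 kcal/mol apart, inside the margin; had nothing been added, 3.7 kcal/mol would lie between the two; the margin goes by the span's longer side, so a step past the end that lies nearer the median may still be inside it.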